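Student: Here is a step I cannot read yet: `C[C:6](=O)[OH:2].C[CH:7]=[C:8](O)O>>C[C:6](=O)[C:8](O)(O)[C@@H:7](C)[OH:2]`. What changes in it, and how high is its barrier?

Tutor: Begin with the groups on the reacting atoms as drawn. C6 is the carboxyl carbon of acetic acid and bears a methyl group, a carbonyl oxygen and the hydroxyl oxygen O2, while C7 and C8 are the two ends of a carbon-carbon double bond, C7 with a methyl group and one hydrogen, C8 with two hydroxyl groups. The steps classed with this one are steps that start from two molecules, taken from a public data set and computed anew; they share one pattern of bonds with it: a carbon-carbon bond forms, a carbon-oxygen bond forms, a carbon-oxygen bond breaks and a carbon-carbon double bond becomes a single bond. Of a structure only the changing bonds, and which of them have an atom in common, decide on membership; 10 non-hydrogen atoms is the largest member's size. In this step the C6-O2 bond breaks. C6-C8 forms, joining the carboxyl carbon to the carbon with the two hydroxyl groups. O2-C7 forms as well, and O2 takes its hydrogen with it to the methyl-bearing end of the alkene. C8-C7 drops to a single bond. At the saddle point, C6, C8, C7 and O2 form a ring of four atoms. The product has a ketone carbon at C6, attached to C8, which is now a saturated carbon, and C7 now bears the hydroxyl group of O2 and is a stereocentre.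

On geometries from B3LYP-D3(BJ)/def2-SVP throughout: electronic energies in the gas phase, with barriers from the separated molecules. +4.4 kcal/mol: by so much this step's barrier moves from B3LYP-D3(BJ)/def2-SVP, 50.8 kcal/mol, to ωB97M-V/def2-TZVP, 55.2 kcal/mol. Its class, 179 steps computed alike, has a median of +5.3 kcal/mol for that change, with eight of ten from +2.7 kcal/mol to +9.2 kcal/mol: this step lies inside that span. For a next step of this class computed alike: add the class's median to the barrier at B3LYP-D3(BJ)/def2-SVP and allow for 3.9 kcal/mol: in eight of ten or more of these steps the sum lay that near the barrier at ωB97M-V/def2-TZVP. Taken as it is, this step's barrier at B3LYP-D3(BJ)/def2-SVP misses the one at ωB97M-V/def2-TZVP by 4.4 kcal/mol; with the median added it reads 56.1 kcal/mol and misses by 0.9 kcal/mol: within the allowance. This step belongs to the 179 steps counted.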